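`CC(=O)N/[CH:4]=[CH:6]/[O:2][CH2:9]/[CH:1]=[CH:3]/C`

Six atoms make up the ring in which the bonds change at the saddle point, a boat of C4, C6, O2, C9, C1 and C3, and they belong to this reaction: `CC(=O)N/[CH:4]=[CH:6]/[O:2][CH2:9]/[CH:1]=[CH:3]/C>>CC(=O)N[C@H:4]([C@H:3](C)[CH:1]=[CH2:9])[CH:6]=[O:2]`.

Start from the left-hand structure, which is an open chain. An acetamide nitrogen sits on C4. C4 is double-bonded to C6, and C6 carries O2, so this end is an enol ether with the nitrogen on its outer carbon. O2 is joined to the methylene carbon C9, C9 is joined to C1, and C1 is double-bonded to C3, which carries the methyl group. That is the layout of an allyl vinyl ether: two carbon-carbon double bonds, held apart by an oxygen and a methylene carbon. C4 and C3 are the two outer carbons of that stretch, and they are the atoms that have to meet.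

Now read across to the right-hand structure. C4 and C3 are joined there: C4-C3 forms, and it is the one new bond of the step. O2-C9 breaks, and it is the one bond lost, so the chain that ran through the oxygen is cut at that point. C6-O2 rises to a double bond, which turns C6 into an aldehyde carbon. C9-C1 rises to a double bond, which leaves a terminal vinyl group on C3. C4-C6 drops to a single bond, and C1-C3 drops to a single bond. Count them up: one bond made, one broken, four that change order. Nothing enters or leaves, so the product is an isomer of the starting material. C4 now bears the nitrogen, the aldehyde carbon and C3, while C3 bears the methyl and the vinyl group, and both carbons are stereocentres as drawn.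

No structure was relaxed in a solvent: each number there rests on single points at the gas-phase geometries and is set against the gas phase; energies are electronic, at B3LYP-D3(BJ)/def2-SVP, the barrier counted from the minimum at the reactant end of the path; 0.5 kcal/mol or less counts as about the same. The calculation finds a barrier of 25.1 kcal/mol in the gas phase. The conductor-like model lowers the barrier by 1.5 kcal/mol in acetonitrile and lowers it by 0.8 kcal/mol in toluene. SMD lowers the barrier by 0.9 kcal/mol in acetonitrile and lowers it by 0.3 kcal/mol in toluene: the second counts as about the same as in the gas phase. For acetonitrile SMD leaves the barrier 0.6 kcal/mol above the conductor-like model's, the larger of the two gaps between the models. By charge is meant the IAO charge. The labelled atoms are C4, C6, O2, C9, C1 and C3, the stretch of the chain as drawn from the nitrogen-bearing carbon to the methyl-bearing one, and at them C4-C3 forms, O2-C9 breaks, C6-O2 and C9-C1 rise to double bonds, and C4-C6 and C1-C3 drop to single bonds. At the transition state the labelled atoms bear 0.25 e more charge, signs aside, than at the reactant end of the path. In every 100 steps computed alike whose labelled atoms bear over 0.10 e more charge, signs aside, at the transition state, acetonitrile in the conductor-like model lowers the barrier in 64, raises it in 16 and leaves it about the same in 20: this step belongs to the 64 with the lower barrier; in SMD acetonitrile lowers this step's barrier.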